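Two bonds have to be made in `CC(=O)[C:6]#[N+:1][S-:9].FC(F)(F)Oc1ccc([C:2]#[N:8])cc1>>CC(=O)[c:6]1[n:1][s:9][c:2](-c2ccc(OC(F)(F)F)cc2)[n:8]1`: C6-N8 and S9-C2. No bond has to be broken outright. C6-N1 and N8-C2 both stay in place, each drawn as a triple bond on the left, and the order of each goes down along the path. On the left stands a nitrile sulfide with an acetyl group on C6, N1 in the middle and S9 at its other end. Beside it stands an aryl nitrile, its ring carrying a trifluoromethoxy group opposite the cyano group. C6 bonds to N8 and S9 bonds to C2, so a ring closes. The product is a five-membered ring holding one sulfur and two nitrogens, with the acetyl group on one carbon and the aryl group on the other.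

As drawn, from left to right, this step is a 1,3-dipolar cycloaddition of a nitrile sulfide to a nitrile.

Anyone planning this reaction wants one number for the pass between these two molecules and that ring. How high is it? Which of the numbers that can be quoted for it do I take, and how far apart do they lie?

One convention comes first: unless something else is named, an energy here is an electronic energy at ωB97M-V/def2-TZVP on geometries from B3LYP-D3(BJ)/def2-SVP in the gas phase, and a barrier is counted from the separated molecules. On that footing, the calculation finds a barrier in electronic energy above the separated molecules at ωB97M-V/def2-TZVP//B3LYP-D3(BJ)/def2-SVP in the gas phase that comes to 6.6 kcal/mol. This is my starting value, and from here I walk through the other kinds of energy one at a time, the way one reads down a column of corrections.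

Zero-point energy is the vibrational energy that every molecule keeps even in its lowest state. With that term included, the same saddle point has a barrier in electronic energy with zero-point energy above the separated molecules at ωB97M-V/def2-TZVP//B3LYP-D3(BJ)/def2-SVP in the gas phase that comes to 7.4 kcal/mol. Read as a shift, going from electronic energy to electronic energy with zero-point energy at B3LYP-D3(BJ)/def2-SVP in the gas phase moves the barrier, counted from the separated molecules, by 0.8 kcal/mol, which counts as about the same.

Enthalpy comes next, with a barrier in enthalpy above the separated molecules at ωB97M-V/def2-TZVP//B3LYP-D3(BJ)/def2-SVP in the gas phase that comes to 7.1 kcal/mol. Read the same way, going from electronic energy to enthalpy at B3LYP-D3(BJ)/def2-SVP in the gas phase moves the barrier, counted from the separated molecules, by 0.5 kcal/mol, which counts as about the same.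

Now for the quantity I plan with. The harmonic treatment of free energy brings a barrier in free energy (harmonic, 1 atm) above the separated molecules at ωB97M-V/def2-TZVP//B3LYP-D3(BJ)/def2-SVP in the gas phase that comes to 21.3 kcal/mol. As a shift, going from electronic energy to free energy (harmonic, 1 atm) at B3LYP-D3(BJ)/def2-SVP in the gas phase raises the barrier, counted from the separated molecules, by 14.7 kcal/mol.

Treating the low modes after Grimme brings a barrier in free energy (low modes after Grimme, 1 atm) above the separated molecules at ωB97M-V/def2-TZVP//B3LYP-D3(BJ)/def2-SVP in the gas phase that comes to 22.0 kcal/mol. The matching shift is this: going from electronic energy to free energy (low modes after Grimme, 1 atm) at B3LYP-D3(BJ)/def2-SVP in the gas phase raises the barrier, counted from the separated molecules, by 15.4 kcal/mol.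

The standard state is the last item to change. With it moved from a pressure to a concentration, the harmonic treatment brings a barrier in free energy (harmonic, 1 M) above the separated molecules at ωB97M-V/def2-TZVP//B3LYP-D3(BJ)/def2-SVP in the gas phase that comes to 19.4 kcal/mol. The Grimme treatment on that same standard state brings a barrier in free energy (low modes after Grimme, 1 M) above the separated molecules at ωB97M-V/def2-TZVP//B3LYP-D3(BJ)/def2-SVP in the gas phase that comes to 20.1 kcal/mol.

Where does the step lead? The path ends at the ring.

The step has a reaction energy of -44.7 kcal/mol in electronic energy between the minima at the two ends of the path at B3LYP-D3(BJ)/def2-SVP in the gas phase.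

It shows a reaction energy of -52.5 kcal/mol in electronic energy between the minima at the two ends of the path at ωB97M-V/def2-TZVP//B3LYP-D3(BJ)/def2-SVP in the gas phase.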